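`FC(F)[N+:3](=[CH2:5])[CH-:8][C:1]1=[C:9]([CH3:4])CCCC1`

Look with me at the groups around the reacting atoms: N3 carries a difluoromethyl group, C5 is a bare methylene end, and C9 carries the methyl carbon C4. The whole step as drawn is `FC(F)[N+:3](=[CH2:5])[CH-:8][C:1]1=[C:9]([CH3:4])CCCC1>>FC(F)[N:3]([CH3:5])/[CH:8]=[C:1]1/CCCC[C:9]1=[CH2:4]`. The step drawn here, read from left to right, is a [1,6] shift of hydrogen from a methyl group, cis to the dipole on the far carbon of the vinyl group, to the methylene end of a vinyl azomethine ylide, giving an N-methyl-1-aminodiene.

What do you have on the left? An azomethine ylide, with a formal positive charge on N3, a formal negative charge on C8 and a double bond between N3 and C5. C8 is joined to C1, and C1 is double-bonded to C9. The ring in this molecule has six carbon atoms.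

And on the right? An uncharged aminodiene, with no formal charge on N3 or C8, and with its two double bonds outside the ring. Which bonds to hydrogen change? H4-C5 forms and H4-C4 breaks, as H4 passes from C4 to C5. You can count it off: C4 carries three hydrogens on the left and two on the right, and C5 carries two on the left and three on the right. What about the carbon skeleton? C4-C9 rises to a double bond, and C1-C8 rises to a double bond. C9-C1 drops to a single bond, and N3-C5 drops to a single bond.

A reaction energy is the difference between the reactant and the product, each at its lowest located minimum; the geometries come from B3LYP-D3(BJ)/def2-SVP and stay the same at both levels; the comparison is of electronic energies in the gas phase. At B3LYP-D3(BJ)/def2-SVP this step's reaction energy is -30.4 kcal/mol; at ωB97M-V/def2-TZVP it is -35.3 kcal/mol; the shift is -4.9 kcal/mol. Over 127 counted steps of this class, the shift has its median at -4.5 kcal/mol; -5.7 kcal/mol to -3.3 kcal/mol holds eight of ten; among those counted, this step lies inside that span. As to a further step of the class, take 4.5 kcal/mol off the value at B3LYP-D3(BJ)/def2-SVP, and the result estimates that step's reaction energy at ωB97M-V/def2-TZVP, give or take 1.2 kcal/mol (how far that span reaches from its median); that margin is on the change of level alone. Applied to this step, the rule turns -30.4 kcal/mol into -34.9 kcal/mol (less 4.5 kcal/mol); at ωB97M-V/def2-TZVP the calculation gives -35.3 kcal/mol, 0.4 kcal/mol away, inside the margin; taken over unchanged, the value at B3LYP-D3(BJ)/def2-SVP would lie 4.9 kcal/mol from the one at ωB97M-V/def2-TZVP.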